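`C[C:5](C/[N:7]=[CH:9]/N)=[C:4]=O`

Ring first: at the saddle point the reacting atoms C4, C5, N7 and C9 form a ring of four atoms, and the step drawn out in full is `C[C:5](C/[N:7]=[CH:9]/N)=[C:4]=O>>C[C@:5]12C[N:7]1[C@H:9](N)[C:4]2=O`. This step is classed by the bonds that change in it: a carbon-carbon bond forms, a carbon-nitrogen bond forms, a carbon-carbon double bond becomes a single bond and a carbon-nitrogen double bond becomes a single bond; the other members are steps that start from one molecule, taken from a public data set and computed anew, that share this pattern. For the class it counts which bonds change and which of them share an atom, nothing else in the molecule; no member has more than 9 non-hydrogen atoms.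

Reactant: one open-chain molecule, a ketene. C4 is doubly bonded to the oxygen on one side and to C5 on the other. C5 bears a methyl group and a methylene group, and that methylene links it to N7. N7 is doubly bonded to C9, and C9 bears one hydrogen and an amino group. Two bonds form: C9-C4 and C5-N7. C5-C4 drops to a single bond, and C9-N7 drops to a single bond as well. The product is bicyclic: a three-membered ring of C5, the methylene carbon and N7 shares the new C5-N7 bond with a four-membered ring of C4, C5, N7 and C9. C4 is now a ketone carbon bonded to C5 and C9. C5 is a stereocentre bearing the methyl group, C9 is a stereocentre bearing hydrogen and the amino group, and N7 has three single bonds to carbon.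

In this class one molecule passes through the saddle point; its barriers here are measured from the minimum at the reactant end of the path, at B3LYP-D3(BJ)/def2-SVP, gas phase, on that level's own geometries and harmonic frequencies. A barrier with zero-point energy is the electronic barrier plus the change in the energy that vibrations retain at absolute zero. The electronic barrier of this step, 43.7 kcal/mol, becomes 43.4 kcal/mol with zero-point energy: the correction amounts to -0.3 kcal/mol. 77 of this class's steps give a median correction of -1.9 kcal/mol; their middle four fifths span -2.8 kcal/mol to -0.5 kcal/mol; the step told here lies over that range. On a further step of the class take 1.9 kcal/mol off the electronic barrier and keep a margin of 1.4 kcal/mol: that held in at least four of five counted steps. Here: 43.7 kcal/mol less 1.9 kcal/mol leaves 41.8 kcal/mol, against 43.4 kcal/mol computed: 1.6 kcal/mol apart, outside the margin.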